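The cyano member: `C/[CH:8]=[C:6](\C#N)[O:9][B:3](C)C.[CH2:4]=[O:2]>>C[C@H:8]([C:6](C#N)=[O:9])[CH2:4][O:2][B:3](C)C`. The methyl member: `C/[CH:8]=[C:6](\C)[O:9][B:3](C)C.[CH2:4]=[O:2]>>C[C@H:8]([C:6](C)=[O:9])[CH2:4][O:2][B:3](C)C`. The pair shown is made of two reactions of a single class: each time, from left to right as drawn, an aldol addition of a boron enolate to an aldehyde over a ring of six in which boron passes from the enolate's oxygen to the aldehyde's.

What stays the same in both members is the frame around the reacting atoms. The left-hand side holds two molecules: a boron enolate, in which C8 is double-bonded to C6 and O9 on C6 is joined to B3 with its two methyl groups, and formaldehyde, with C4 double-bonded to O2. C8 carries a methyl group in both members. The right-hand side holds one molecule, an open chain in which B3, O2, C4, C8 and C6 are joined in that order, with O9 on C6. Two bonds stand on the right-hand side that the left-hand side lacks: C8-C4 forms and B3-O2 forms. O9-B3 breaks. C6-O9 rises to a double bond, C8-C6 drops to a single bond, and O2-C4 drops to a single bond. The one group that is changed stands on C6: the cyano member has a cyano group there, the methyl member a methyl group. On the left-hand side this group sits directly on C6, an atom whose bonds change, beside O9 and C8. On the right-hand side it sits on C6 again, now the carbon of the carbon-oxygen double bond to O9.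

The four numbers rest on the structures optimised in the gas phase; one definition serves both members: right-hand side less left-hand side, taken between the separate, relaxed molecules of the two sides; lower means further towards the negative; at 1.0 kcal/mol or less apart, two reaction energies are too close to call; neither the kind of energy nor the level changes: each number is an electronic reaction energy at B3LYP-D3(BJ)/def2-SVP. For the reaction energy in the gas phase the calculation returns -28.8 kcal/mol for the cyano member and -35.9 kcal/mol for the methyl member; the difference comes to 7.1 kcal/mol, and the lower value belongs to the methyl member. Taken in a conductor-like polarizable continuum model of toluene, the reaction energy is -27.7 kcal/mol in the cyano member's case and -35.6 kcal/mol in the methyl member's: the methyl member is lower in reaction energy by 7.9 kcal/mol. The methyl member's reaction energy less the cyano member's equals the energy of an exchange on paper, in which the methyl member's reaction runs forwards and the cyano member's backwards. The cyano member's reaction energy shifts by +1.1 kcal/mol between the gas phase and the conductor-like model of toluene; the methyl member's shifts by +0.3 kcal/mol; with its sign, the difference is -7.1 kcal/mol before and -7.9 kcal/mol after the change, 0.8 kcal/mol apart. The count for this class covers 43 pairs built from 38 reactions: signs aside, the median is 0.5 kcal/mol for a reaction energy's shift and 0.2 kcal/mol for a difference's change, and 0.6 kcal/mol bounds the change in eight pairs out of ten; ranking is possible in the gas phase for 29 pairs: in the conductor-like model of toluene the ranking comes out the same in 27, opposite in none, too close to call in 2; this pair is one of the pairs counted for the class. If a further pair from the class is to be judged, no correction is applied: the difference in the gas phase is taken over in the conductor-like model of toluene, and eight times out of ten that misses by 0.6 kcal/mol or less; of the 29 ranked pairs the ranking survives in 27; for a single reaction energy the median shift is 0.5 kcal/mol: at least twice a difference's 0.2 kcal/mol; the counts compare one setting with the other and give no verdict on the continuum model. In this pair the difference changes by 0.8 kcal/mol, outside the rule's 0.6 kcal/mol; the ranking is the same both times: the methyl member lies lower in the gas phase and in the conductor-like model of toluene.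

How often such an estimate holds was counted on some computed cases of the class; for further cases it may hold less often.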